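What can be read off the drawn structures before any number is asked for? The first reactant, `O[C:3](O)=[O:7]`, has a carbonyl carbon C3 that bears two hydroxyl groups and is doubly bonded to O7. The second reactant appears with two sets of labels. For the ring closures it is written `N[CH:2]=[CH2:8]`: C2 bears the amino group and C8 is the methylene carbon. For the third channel it is written `C=[CH:2][NH2:4]`, and there the amino nitrogen itself, N4, is a reacting atom.

Which bonds does each channel change? In channel 2, `O[C:3](O)=[O:7].N[CH:2]=[CH2:8]>>N[CH:2]1[C:3](O)(O)[O:7][CH2:8]1`, C3-C2 forms and O7-C8 forms, and a ring of four atoms closes. The product is `NC1COC1(O)O`. Channel 1, `O[C:3](O)=[O:7].N[CH:2]=[CH2:8]>>N[C@@H:2]1[C:3](O)(O)[O:7][CH2:8]1`, changes the same bonds, and its product is drawn with a stereodescriptor at C2, `N[C@H]1COC1(O)O`. These two ring closures are one and the same reaction, which gives both enantiomers; any gap between their numbers comes only from the shapes of the structures computed, not from the stereodescriptor drawn. In channel 3, `O[C:3](O)=[O:7].C=[CH:2][NH2:4]>>C=[CH:2][O:7][C:3](O)(O)[NH2:4]`, C3-N4 forms, O7-C2 forms and N4-C2 breaks. The product `C=COC(N)(O)O` has no ring, although the reacting atoms at the saddle point again make a ring of four.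

What would one expect from these drawings alone? The forecaster reasoned that the amino group and the oxygen-laden carbonyl carbon would help the two ring closures. It thought that channels 1 and 2 would have nearly the same transition state, and it guessed channel 1 to be marginally below channel 2. The forecaster argued that channel 3 would have to break a strong sigma bond at a vinylic carbon, and it expected the barrier of channel 3 to be the highest of the three.

What has to be known first is the geometry at each saddle point. For channel 2 the calculation gives lengths of 1.91 Å for C3-C2 and 2.02 Å for O7-C8 at the transition state of channel 2. A length alone does not tell how far a bond has changed, and a measure is needed: by bond order is meant the Wiberg bond order in the IAO basis, at B3LYP-D3(BJ)/def2-SVP on the data set's geometries. On that measure C3-C2 has made 50% of its change in bond order at the transition state of channel 2, and O7-C8 has made 33% of its change in bond order. On the two of them side by side: at the transition state of channel 2, O7-C8 is less advanced than C3-C2. As a whole, the transition state of channel 2 is central.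

How does channel 3 look? Its saddle point shows lengths of 1.50 Å for C3-N4 and 1.74 Å for O7-C2 and 1.75 Å for N4-C2 at the transition state of channel 3. On the bond to nitrogen that forms: C3-N4 has made 84% of its change in bond order. For the other two, O7-C2 has made 53% of its change in bond order, and N4-C2 has made 46% of its change in bond order. The calculation finds that C3-N4 is further along than O7-C2 at the transition state of channel 3, and that at the transition state of channel 3, N4-C2 is less advanced than C3-N4. As a whole, the transition state of channel 3 is late.

And channel 1, with the same bonds as channel 2? The calculation gives lengths of 1.99 Å for C3-C2 and 1.94 Å for O7-C8 at the transition state of channel 1. In bond order, C3-C2 has made 43% of its change in bond order, and O7-C8 has made 36% of its change in bond order. As a whole, the transition state of channel 1 is early.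

Now the energies, and what must be fixed beforehand is their convention: energies are given in electronic energy at B3LYP-D3/TZVP in the gas phase, unless something else is named, and a barrier is counted from the separate reactants, each as the data set optimised it on its own. The energies are the RGD1 data set's own, at B3LYP-D3/TZVP; the set assigned each saddle point to its reaction with a trained classifier and reports no path followed from any of them at a DFT level; bond orders and charges are ours, at B3LYP-D3(BJ)/def2-SVP on the data set's geometries. What does each product side cost? The calculation gives the three values in rising order of the reaction energy in electronic energy at B3LYP-D3/TZVP in the gas phase (between the molecules of the two sides, each as the data set optimised it on its own): channel 3, 2.0 kcal/mol; channel 1, 7.4 kcal/mol, and channel 2, 7.4 kcal/mol, about the same.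

How high are the barriers? On their ranking: the blind forecast that the barriers would rise in the order channel 1, channel 2 and channel 3 does not hold: in rising order of the barrier in electronic energy at B3LYP-D3/TZVP in the gas phase (above the separate reactants, each as the data set optimised it on its own): channel 1, 55.3 kcal/mol, and channel 3, 55.7 kcal/mol, about the same; channel 2, 57.1 kcal/mol. Between the two ring closures, the barrier in electronic energy at B3LYP-D3/TZVP in the gas phase (above the separate reactants, each as the data set optimised it on its own) of channel 2 lies 1.8 kcal/mol above that of channel 1. What may be said of the outcome? No winner is named among these channels: the data set holds further channels from this reactant that are not told here. For the remaining pair, the calculation finds that the barrier in electronic energy at B3LYP-D3/TZVP in the gas phase (above the separate reactants, each as the data set optimised it on its own) of channel 3 and that of channel 1 lie 0.4 kcal/mol apart, which counts as about the same.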